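On `[CH2:7]=[CH:4][C:5](=[CH2:6])S(C)(=O)=O` the methylsulfonyl group sits on C5, an inner carbon of the diene. C5 is double-bonded to the methylene end C6 and single-bonded to C4, and C4 is double-bonded to the second methylene end, C7. C4 bears only a hydrogen. In `N#C/[CH:9]=[CH:8]/C#N` the alkene carbons C8 and C9 each carry one cyano group, drawn trans across their double bond.

Which bonds must change? C7-C9 forms and C6-C8 forms. C4-C5 rises to a double bond, while C7-C4, C5-C6 and C9-C8 each drop to a single bond. The product `CS(=O)(=O)[C:5]1=[CH:4][CH2:7][C@@H:9](C#N)[C@H:8](C#N)[CH2:6]1` holds a six-membered ring, with the sulfonyl group on the alkene carbon C5 and the two cyano groups on the adjacent ring carbons C8 and C9. In labelled form the reaction is `CS(=O)(=O)[C:5]([CH:4]=[CH2:7])=[CH2:6].N#C/[CH:9]=[CH:8]/C#N>>CS(=O)(=O)[C:5]1=[CH:4][CH2:7][C@@H:9](C#N)[C@H:8](C#N)[CH2:6]1`.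

What separates the two paths? Both start from these two molecules, both make the same bonds and both reach the same product, each through a transition state in which the reacting atoms form a ring of six atoms.

The forecaster reasoned that the two paths could differ only in something secondary, such as the rotamer of the methylsulfonyl group. The forecaster argued that the methylene ends C6 and C7 would offer similar surroundings. A contact between the sulfonyl oxygens and the cyano group nearer C6 should change only slightly as the sulfonyl group rotates. The forecaster expected that the two barriers would come out about the same, with a slight preference in either direction.

For the energies, barriers are counted from the separated molecules; unless something else is named they are given in electronic energy, in the gas phase, at ωB97M-V/def2-TZVP//B3LYP-D3(BJ)/def2-SVP. The blind forecast that the two barriers would come out about the same does not hold: the barrier in electronic energy above the separated molecules at ωB97M-V/def2-TZVP//B3LYP-D3(BJ)/def2-SVP in the gas phase on path 1, 15.2 kcal/mol, is lower than that on path 2, 16.3 kcal/mol. On the size of the gap, the blind forecast of 0.5 kcal/mol for the gap between the two barriers in electronic energy above the separated molecules at ωB97M-V/def2-TZVP//B3LYP-D3(BJ)/def2-SVP in the gas phase came out 0.6 kcal/mol too small.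

Path against path, the barrier in electronic energy above the separated molecules at ωB97M-V/def2-TZVP//B3LYP-D3(BJ)/def2-SVP in the gas phase of path 1 lies 1.1 kcal/mol below that of path 2, and path 1 is favoured over path 2, of the paths computed.

How far have the bonds come at the two saddle points? Bond orders are Wiberg bond orders in the IAO basis and charges are IAO charges, at B3LYP-D3(BJ)/def2-SVP. The transition state is early in both paths.

The two forming bonds can be followed on each path: at the transition state of path 1, C7-C9 and C6-C8 are about equally far along, and C6-C8 and C7-C9 are about equally far along at the transition state of path 2.

Set next to each other, the two paths are about the same in the share of its change in bond order that C7-C9 has made, the share of its change in bond order that C6-C8 has made, the charge on C7, the charge on C6, the charge on C9 and the charge on C8, all at the transition state.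

The product side comes next, and there the reaction energy in electronic energy between the separate, relaxed molecules of the two sides at ωB97M-V/def2-TZVP//B3LYP-D3(BJ)/def2-SVP in the gas phase on path 2, -51.4 kcal/mol, and that on path 1, -51.5 kcal/mol, are about the same.

The barriers can be read once more on the geometry's own footing: the barrier in electronic energy above the separated molecules at B3LYP-D3(BJ)/def2-SVP in the gas phase on path 2, 10.2 kcal/mol, and that on path 1, 9.6 kcal/mol, are about the same.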